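Bonds to make and break in `CC[C:4]1(CC)[N:6]=[N:7][C:3](CC#N)(CC#N)[S:2]1>>CC[C:4](CC)=[S+:2][C-:3](CC#N)CC#N.[N:6]#[N:7]`: none to make between atoms that were apart, two to break, C4-N6 and N7-C3. As drawn, from left to right, this step is a loss of dinitrogen from a 2,5-dihydro-1,3,4-thiadiazole to a reactive thiocarbonyl ylide, which goes on to a thiirane in the Barton-Kellogg olefination.

The left side is one neutral molecule, `CC[C:4]1(CC)[N:6]=[N:7][C:3](CC#N)(CC#N)[S:2]1`, a five-membered ring of one sulfur, two nitrogens and two carbons. By label, S2 is bonded to C3 and to C4, N7 to C3, N6 to C4, and N6 to N7 by a double bond. C4 carries two ethyl groups. C3 carries two cyanomethyl groups, each a methylene carbon with a cyano group on it. Neither ring carbon has a hydrogen.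

The right side is two molecules. One is `[N:6]#[N:7]`, dinitrogen, built from N6 and N7, the former ring nitrogens, with nothing else attached to either of them. N6-N7 rises to a triple bond. The other is `CC[C:4](CC)=[S+:2][C-:3](CC#N)CC#N`, the open-chain ylide, whose backbone is the three atoms C4, S2 and C3, with sulfur in the middle. With N6 gone from it, C4 has three neighbours: S2 and the two ethyl groups. C4-S2 rises to a double bond. With N7 gone from it, C3 also has three neighbours: S2 and the two methylene carbons. The ylide has formal charges, plus on S2 and minus on C3, and these cancel, so the molecule is neutral overall. The minus charge as drawn stands on the carbon with the two cyanomethyl groups, and the plus charge on the sulfur that is double-bonded to the carbon with the two ethyl groups.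

The energies are electronic, in the gas phase; each reaction energy is taken between the separate, relaxed molecules of the two sides; both levels are run on one set of geometries, from B3LYP-D3(BJ)/def2-SVP. This step's reaction energy reads 11.3 kcal/mol at B3LYP/def2-SVP and 19.0 kcal/mol at B3LYP-D3(BJ)/def2-SVP: the reaction energy shifts by +7.7 kcal/mol. In this class, with 36 steps counted, the shift has a median of +5.2 kcal/mol, eight of ten from +3.3 kcal/mol to +6.3 kcal/mol; this step, one of those counted, lies over that span. With a further step of this class in hand, the class's rule gives that step's reaction energy at B3LYP-D3(BJ)/def2-SVP as the one at B3LYP/def2-SVP plus 5.2 kcal/mol; 1.9 kcal/mol is the margin, as far as that span reaches from the median; that margin is on the change of level alone. Worked on this step, 11.3 kcal/mol plus 5.2 kcal/mol makes 16.5 kcal/mol, against 19.0 kcal/mol at B3LYP-D3(BJ)/def2-SVP, 2.5 kcal/mol away, outside the margin; without the median shift the two values lie 7.7 kcal/mol apart. With the geometries unchanged, a better level, ωB97M-V/def2-TZVP, gives this step a reaction energy of +14.3 kcal/mol.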